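What could the forecaster see, and what not? Hidden from it was every number of the calculation, every energy and every length. In view stood the level, the medium and the drawn step with its changing bonds: `CC[C:6](=O)[N:7](C)/[CH:3]=[N:9]/C1CC1>>CC[C:6](=O)[N:9](C1CC1)/[CH:3]=[N:7]/C`.

What can anyone read off this drawing? In the reactant the propanoyl carbon C6 is bonded to N7, which also bears the methyl group, and C3 is double-bonded to N9, which bears the cyclopropyl group. In the product C6 is bonded to N9, and the double bond from C3 runs to N7. So C6-N9 forms and C6-N7 breaks in the same step, while N7-C3 rises to a double bond and C3-N9 drops to a single bond. As drawn, from left to right, this step is a 1,3-shift of an acyl group between the two nitrogens of an amidine.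

What can be argued from the structures alone? The forecaster pictured the lone pair of N9 pushing into the carbonyl at C6 as N7 was expelled. The forecaster assumed a closed cyclic array of N7, C3, N9 and C6. The forecaster judged that such an array would force poor orbital overlap. The barrier should then lie above that of a rotation or a simple addition and below that of a bond homolysis.

The forecaster judged the two nitrogens to be electronically similar. It reasoned that the cyclopropyl group would make N9 a slightly weaker nucleophile. Reactant and product were expected to lie close in energy, and the transition state should then stand roughly midway between them. Both partial bonds to C6 should be long and similar. The one to N9 should be a bit longer than the one to N7, because attack by the weaker nucleophile should lag slightly.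

Each of these claims needs its own test, and the height of the climb comes first. Energies need a stated convention. Unless the sentence names something else, read every energy as electronic energy at ωB97M-V/def2-TZVP on geometries from B3LYP-D3(BJ)/def2-SVP in the gas phase and every barrier as measured from the reactant at its lowest located minimum. The calculation gives a barrier that comes to 41.7 kcal/mol above the reactant at its lowest located minimum, in electronic energy at ωB97M-V/def2-TZVP//B3LYP-D3(BJ)/def2-SVP in the gas phase. The blind forecast of 28.0 kcal/mol for the barrier in electronic energy above the reactant at its lowest located minimum at ωB97M-V/def2-TZVP//B3LYP-D3(BJ)/def2-SVP in the gas phase proved 13.7 kcal/mol too low.

How do the two ends of the step compare? They are separated by a reaction energy that comes to 3.0 kcal/mol between the reactant and the product, each at its lowest located minimum, in electronic energy at ωB97M-V/def2-TZVP//B3LYP-D3(BJ)/def2-SVP in the gas phase.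

Now the geometry, beginning with the bond that breaks. The optimised path has a C6-N7 distance of 1.41 Å at the reactant end of the path, and then a C6-N7 distance of 1.72 Å at the transition state. The forecast of 1.85 Å for C6-N7 proved 0.13 Å too long, which counts as a hit.

What about the bond that forms? Here the path has a C6-N9 distance of 1.42 Å at the product end of the path, and then a C6-N9 distance of 1.76 Å at the transition state. The forecast of 1.95 Å for C6-N9 proved 0.19 Å too long. C6-N7 at the transition state, 1.72 Å, is shorter than C6-N9, 1.76 Å.

Distances alone are one measure, and a sceptic wants a second one beside them. By bond order is meant the Wiberg bond order in the IAO basis, by charge the IAO charge, at B3LYP-D3(BJ)/def2-SVP. The computed structure has a bond order of 0.54 for C6-N9 at the transition state and a bond order of 0.59 for C6-N7. The two bonds to C3 stand at a bond order of 1.46 for N7-C3 and a bond order of 1.45 for C3-N9.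

Do the charges on the reacting atoms shift along the way? C6 carries a charge of 0.43 e on C6 at the reactant end of the path and a charge of 0.44 e on C6 at the transition state. N7 carries a charge of -0.16 e on N7 at the reactant end of the path and a charge of -0.22 e on N7 at the transition state. N9 carries a charge of -0.32 e on N9 at the reactant end of the path and a charge of -0.25 e on N9 at the transition state.

One question remains: where on the path does this structure stand? C6-N9 has made 50% of its change in bond order, and C6-N7 has made 46% of its change in bond order. On average the two forming and breaking bonds stand at 48% of their change in bond order. Beside this stands a synchronicity of 0.97 at the transition state. At the transition state, C6-N9 and C6-N7 are about equally far along. The blind forecast that the transition state would be central holds: this is a central transition state.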